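`C/[C:8](C(=O)C(F)(F)F)=[S+:5]\[O-:7].C[C:1]#[C:3]C=O`

Five atoms, C8, S5, O7, C3 and C1, make up the ring in which the bonds change: `C/[C:8](C(=O)C(F)(F)F)=[S+:5]\[O-:7].C[C:1]#[C:3]C=O>>C[C@@:8]1(C(=O)C(F)(F)F)[S:5][O:7][C:3](C=O)=[C:1]1C`.

The step drawn here, read from left to right, is a 1,3-dipolar cycloaddition of a sulfine (a thiocarbonyl oxide) to an alkyne.

This sulfine has two forms, and this step starts from the one with the larger group on carbon across from the oxygen; its barrier and reaction energy count from that form alone.

What do the two ends of the arrow show? In the sulfine, C8 bears a methyl group and a carbonyl group that carries the trifluoromethyl group. C8 is double-bonded to S5, which bears a formal positive charge, and S5 is joined to O7, which bears a formal negative charge. In the alkyne, C1 bears a methyl group and C3 bears the aldehyde group.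

Which bonds must change? Two bonds form, C8-C1 and O7-C3. The two ends of the sulfine are thus tied to the two ends of the alkyne, so a ring closes. C8-S5 drops to a single bond, and C1-C3 drops to a double bond inside the new ring. The formal charges are gone from the drawn product.

How high is the saddle point between these ends, and what does that height depend on? Unless something else is named, barriers are counted from the separated molecules and given in electronic energy, in the gas phase, at ωB97M-V/def2-TZVP//B3LYP-D3(BJ)/def2-SVP. On this convention, the calculation finds a barrier that comes to 24.7 kcal/mol in electronic energy above the separated molecules at ωB97M-V/def2-TZVP//B3LYP-D3(BJ)/def2-SVP in the gas phase.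

Is the pair of separated molecules the one possible starting point? The saddle point also has a barrier that comes to 30.1 kcal/mol in electronic energy above the complex of the two partners at ωB97M-V/def2-TZVP//B3LYP-D3(BJ)/def2-SVP in the gas phase.

How far apart do the two zeros lie? Counted from the complex of the two partners the barrier in electronic energy at B3LYP-D3(BJ)/def2-SVP in the gas phase is 8.6 kcal/mol higher than counted from the separated molecules. One caution: in a basis of this size each partner borrows the other's basis functions once the two are close, which lowers the complex and the transition state by a few kcal/mol against the separated molecules (basis-set superposition).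

What happens to the number when the level changes? One set of optimised structures serves every level in this comparison.

The barrier in electronic energy above the separated molecules in the gas phase, always with the saddle point and the minima on both sides as optimised at B3LYP-D3(BJ)/def2-SVP, comes to 14.6 kcal/mol at B3LYP-D3(BJ)/def2-SVP, 25.6 kcal/mol at M06-2X/def2-TZVP, 21.9 kcal/mol at ωB97X-D/6-311+G(d,p), 19.9 kcal/mol at ωB97X-D/def2-SVP and 24.7 kcal/mol at ωB97M-V/def2-TZVP.

How does each of three levels compare with the level of the geometries? Set against B3LYP-D3(BJ)/def2-SVP, M06-2X/def2-TZVP//B3LYP-D3(BJ)/def2-SVP raises the barrier, counted from the separated molecules, by 11.0 kcal/mol; both barriers are in electronic energy in the gas phase. Next comes the second comparison: set against B3LYP-D3(BJ)/def2-SVP, ωB97X-D/6-311+G(d,p)//B3LYP-D3(BJ)/def2-SVP raises the barrier, counted from the separated molecules, by 7.3 kcal/mol; both barriers are in electronic energy in the gas phase. The third has the same form: set against B3LYP-D3(BJ)/def2-SVP, ωB97X-D/def2-SVP//B3LYP-D3(BJ)/def2-SVP raises the barrier, counted from the separated molecules, by 5.3 kcal/mol; both barriers are in electronic energy in the gas phase.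

Where does the step lead? It ends in the ring of C8, S5, O7, C3 and C1, with the double bond between C1 and C3.

The step has a -50.6 kcal/mol reaction energy in electronic energy between the minima at the two ends of the path at B3LYP-D3(BJ)/def2-SVP in the gas phase.

The calculation also gives a -44.4 kcal/mol reaction energy in electronic energy between the minima at the two ends of the path at ωB97M-V/def2-TZVP//B3LYP-D3(BJ)/def2-SVP in the gas phase.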